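The forecaster reasoned that this step is a four-centre loss of hydrogen from two neighbouring ring carbons. We can follow that on the board. The reactant is `C[C@H:6]1N[C@H:5]1C#N`, a three-membered ring made of nitrogen, C6 and C5. C6 bears the methyl group and H6. C5 bears the cyano group and H5. The products are `C[C:6]1=[C:5](C#N)N1` and `[H][H]`. Reading the drawn structures, C6-H6 breaks, C5-H5 breaks, H6-H5 forms, and C6-C5 rises to a double bond. The four reacting atoms close a ring of four at the transition state.

The forecaster argued that such a four-centre arrangement should carry a large intrinsic penalty. It reasoned that the new bond between the hydrogens could only form once both bonds from carbon to hydrogen are almost gone. The forecaster thought that the cyano group might weaken C5-H5 slightly, and that the methyl group would offer next to nothing. The forecaster judged that neither substituent could open another route.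

Then the product. The forecaster held that a three-membered ring with a double bond next to an amine nitrogen should be costly to make. It expected the reaction to run strongly uphill, and it expected the transition state to lie close to the products. From there the forecaster expected C5-H5 to be stretched a good way beyond its normal length, and it expected H6-H5 to stand only a little beyond its length in free hydrogen. The barrier, it reasoned, should collect the four-centre penalty and the cost of the product.

Now we turn to the calculation, geometry to begin with. We start from C6-H6 at 1.10 Å at the reactant end of the path and C5-H5 at 1.10 Å. At the saddle point the calculation gives lengths of 0.91 Å for H6-H5 and 1.88 Å for C6-H6 and 1.62 Å for C5-H5 at the transition state. For reference, the hydrogen molecule ends up with H6-H5 at 0.76 Å at the product end of the path. As for the shape of the path, the path runs in one stage.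

How far have the bonds gone? A word on definitions: the bond orders are of Wiberg's kind, in the IAO basis and the charges are IAO charges, at B3LYP-D3(BJ)/def2-SVP. The calculation gives H6-H5 with a bond order of 0.59 at the transition state, and on average the three forming and breaking bonds stand at 69% of their change in bond order. The charges at the four centres are worth writing up as well: we find H6 with a charge of -0.14 e and C5 with a charge of -0.23 e.

Next we need energies, and their convention: barriers are counted from the minimum at the reactant end of the path; unless something else is named they are given in electronic energy, in the gas phase, at ωB97M-V/def2-TZVP//B3LYP-D3(BJ)/def2-SVP. The two ends of the path are separated by a reaction energy of 72.4 kcal/mol in electronic energy between the minima at the two ends of the path at ωB97M-V/def2-TZVP//B3LYP-D3(BJ)/def2-SVP in the gas phase. For the climb the calculation gives a barrier of 120.6 kcal/mol in electronic energy above the minimum at the reactant end of the path at ωB97M-V/def2-TZVP//B3LYP-D3(BJ)/def2-SVP in the gas phase.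

We go through the guesses one by one. On the place of the saddle point, the blind forecast that the transition state would be late holds: the saddle point is late. On the bond between the hydrogens, the blind forecast of 0.95 Å for H6-H5 at the transition state came out 0.04 Å too long, which counts as a hit. On the bond at the cyano-bearing carbon, the forecast of 1.55 Å for C5-H5 came out 0.07 Å too short, which counts as a hit. On the height of the climb, the blind forecast of 118.0 kcal/mol for the barrier in electronic energy above the minimum at the reactant end of the path at ωB97M-V/def2-TZVP//B3LYP-D3(BJ)/def2-SVP in the gas phase came out 2.6 kcal/mol too low.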